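The groups on and next to the reacting atoms can be read off the drawing: `C=[C-:2]/[N+:3](C)=[CH:6]/[CH2:1][C:9](N)=O>>C=[C:2]([C:9](N)=O)[N:3](C)[CH:6]=[CH2:1]`.

The steps classed with this one are steps that start from one molecule, taken from a public data set and computed anew; they share one pattern of bonds with it: a carbon-carbon bond forms, a carbon-carbon bond breaks, a carbon-carbon single bond becomes a double bond and a carbon-nitrogen double bond becomes a single bond. The class takes in which changing bonds share an atom and leaves out all else in a structure; in size the members go up to 9 non-hydrogen atoms.

What does the reactant carry at its reacting atoms? It is one open-chain molecule with two formal charges. C2 bears the negative charge and a terminal methylene group through a carbon-carbon double bond, and it is bonded to N3. N3 bears the positive charge and a methyl group, and a double bond joins it to C6. C6 carries one hydrogen and is bonded to C1, a methylene carbon. C1 carries C9, the carbonyl carbon of a primary amide group.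

Which bonds change? The chain C2, N3, C6, C1 links the two carbons between which C9 changes partner. C9-C1 breaks and C9-C2 forms in the same step. C6-C1 rises to a double bond, and N3-C6 drops to a single bond.

What is new in the product? In `[CH2:1]=[CH:6][N:3](C)[C:2](=C)[C:9](N)=O`, C2 bears the amide group alongside its methylene group and N3. N3 is a neutral amine nitrogen, and C6 and C1 form a vinyl group on it.

The two barriers are taken from the minimum at the reactant end of the path; one level serves throughout, B3LYP-D3(BJ)/def2-SVP in the gas phase, for geometries and harmonic frequencies too; in this class one molecule passes through the saddle point. No vibration is ever at rest; what all of them keep at absolute zero is the zero-point energy, and its change enters the barrier.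

The electronic barrier of this step, 49.3 kcal/mol, becomes 47.0 kcal/mol with zero-point energy: the correction amounts to -2.3 kcal/mol. In the 35 steps counted for this class the median correction is -2.0 kcal/mol, four in five from -2.3 kcal/mol to -0.6 kcal/mol; this step's correction lies at the lower end of that range.

For a further step of the class: its electronic barrier less 2.0 kcal/mol, margin 1.4 kcal/mol: enough in at least four of five counted steps. The rule's answer for this step is 47.3 kcal/mol, the calculated barrier 47.0 kcal/mol; they part by 0.3 kcal/mol: inside the margin.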